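How high is the barrier when the dimethylaminomethyl radical adds to this substrate, and how long is the forming bond at the transition state?

Let us begin with what the forecaster could see. It had the structures, the bonds that change, the level, the medium and the question, and it had no number from the calculation. The reaction as drawn is `COC(c1c(OC([C:7](=[CH2:5])[C@H](c2cnccc2)O)=O)cccc1)=O.[N:6]([CH2:8])(C)C>>[N:6]([CH2:8][CH2:5][C:7](C(=O)Oc1c(C(OC)=O)cccc1)[C@@H](O)c1cnccc1)(C)C`. The drawing shows an addition of a carbon radical to the methylene carbon of an alkene that bears a carbonyl group. On the drawing, C5 is the methylene carbon, double-bonded to C7, and C8 is the radical carbon, bonded to N6. C5-C8 forms, and C5-C7 drops to a single bond.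

The forecaster reasoned that the lone pair on N6 would make the radical at C8 strongly nucleophilic. It thought that the aryl ester would make the alkene electron-poor. Charge transfer from the radical to the alkene should therefore lower the barrier. Attack at C5 should also avoid the cost of the substituents on C7. The forecaster reasoned that a second effect would pull the opposite way. The large substrate should offer the radical contacts before attack, and those contacts should be partly given up in the attack position. That loss should raise the barrier. From these two pulls the forecaster inferred a figure for the barrier. It expected a strong release of energy, since a sigma bond would replace a pi bond. It concluded that the transition state should be early, with a long forming bond. It guessed a length for C5-C8 to suit.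

Now to the calculation. Coordinates and energies were obtained with the neural network potential OrbMol v2. Throughout, the scale is gas-phase electronic energy, from the partners' complex.

Take the energy of the whole step first: the computation yields a reaction energy of -19.2 kcal/mol from the first minimum to the last. Now the height. The climb comes out as a 2.5 kcal/mol barrier. The blind forecast of 5.5 kcal/mol for the barrier ended up 3.0 kcal/mol too high. A single conformer and arrangement of the partners was followed, and a lower one is not ruled out.

Now the lengths, one bond at a time. The alkene bond shows a C5-C7 separation of 1.33 Å at the path's start, C5-C7 measuring 1.35 Å in the transition state and C5-C7 measuring 1.48 Å at the end of the path. The bond from the radical carbon to nitrogen shows N6-C8 of length 1.38 Å at the start of the path, N6-C8 measuring 1.36 Å at the transition state and N6-C8 measuring 1.44 Å in the path's last minimum. The new bond comes next, with C5-C8 at 1.56 Å at the product end of the path and C5-C8 measuring 2.55 Å at the transition state. The guess of 2.39 Å for C5-C8 turned out 0.16 Å too short. The potential was trained to match ωB97M-V with def2-TZVPD.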